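Let me think this through. The forecaster could see the structures and the list of changing bonds. It could see no number from the calculation. I begin where it began, with the reaction: `O(C)c1cc2c([CH:4]=[O:8])c(oc2cc1)C.C1C[C:2](=[CH:9]CC1)[N:10]1CCC[C@H]1C(=O)[OH:1]>>c12c(c([C@H:4]([C@H:9]3CCCC/[C:2]3=[N+:10]3\CCC[C@H]3C(=O)[O-:1])[OH:8])c(o2)C)cc(OC)cc1`. The change drawn is an addition of a proline enamine to an aldehyde.

I read the drawing. The substrate carries the aldehyde carbon C4, doubly bonded to O8. The cyclohexanone proline enamine has C2 bonded to N10 and doubly bonded to C9. Its carboxylic acid holds H1 on O1. Two bonds form: C4-C9 and O8-H1. One breaks: H1-O1. In the drawn product, C2-C9 falls to a single bond and C4-O8 becomes single. N10-C2 becomes a double bond. That product has a positive charge on N10 and a negative charge on O1.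

Now the forecaster's reasoning, before any number. The forecaster thought the methoxy group and the ring oxygen would feed density into the carbonyl, but it was mistaken about the methoxy group: of the two, only the ring oxygen is conjugated with the carbonyl. It reasoned that this carbonyl should be a weaker electrophile than a simple aromatic aldehyde. It reasoned that attack should also sacrifice that conjugation. The forecaster judged the cyclohexene enamine a good but not outstanding donor. It expected these factors to raise the barrier. It also expected the partners to sit associated beforehand, so the entropy penalty should be small.

The geometry came next. The forecaster reasoned that the poor electrophile should make the forming C4-C9 bond slightly shorter. It reasoned that in the gas phase an alkoxide beside an iminium cation could not survive without the proton. The forecaster expected H1 to sit between the oxygens but nearer O8. It thought the developing alkoxide should be strongly basic and the carboxylate a good leaving partner.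

I turn to the calculation. The origin of both energies and geometries is a neural network potential named OrbMol v2. Gas-phase free energy (Grimme's treatment of low modes, at 298 K and 1 atm) is meant, counted from the two partners' complex.

I take the energy at once. The step has a 20.2 kcal/mol barrier. The blind guess of 15.0 kcal/mol for the barrier lies 5.2 kcal/mol under the calculated value. Beside it the computation yields an 8.2 kcal/mol reaction energy, from the first minimum to the last. A single conformer and arrangement of the partners was followed, and a lower one may exist.

Next I commit to the carbon skeleton. The new carbon-carbon link shows C4-C9 at 1.93 Å at the saddle point. The guess of 1.95 Å for C4-C9 is 0.02 Å longer than the calculated value. Against that stands a C4-C9 distance of 1.59 Å at the path's end.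

I want the bonds around it too. Bond orders are Wiberg values, taken from GFN2-xTB. The enamine part shows a bond order of 1.30 for C2-C9 at the saddle point and a bond order of 1.39 for N10-C2. The aldehyde part shows a bond order of 1.36 for C4-O8 and a bond order of 0.47 for C4-C9. The proton's two contacts show a bond order of 0.62 for H1-O1 and a bond order of 0.22 for O8-H1.

The proton is the last question. On the acid side I have H1-O1 of length 0.99 Å at the reactant end, then an H1-O1 distance of 1.06 Å in the transition structure. The alcohol in the product carries an O8-H1 separation of 0.99 Å at the product end of the path. The saddle point has an O8-H1 distance of 1.39 Å at the saddle. The forecast of 1.20 Å for O8-H1 is 0.19 Å shorter than the calculated value. The guess that H1 would sit nearer O8 did not hold: at the saddle it is still nearer O1. The potential was built to copy ωB97M-V/def2-TZVPD. A fit to DFT on steps of this kind lowered the energy of the saddle point by three tenths of a kcal/mol.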